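Question: in the step `CC[C:2]#[N+:7][N-:8]C.FC(F)(F)[C:6]#[CH:5]>>CC[c:2]1[n:7][n:8](C)[cH:5][c:6]1C(F)(F)F`, which bonds change between the labelled atoms, and what does the calculation give for its barrier and for a next step of its class?

The molecule `CC[C:2]#[N+:7][N-:8]C` carries an ethyl group on its carbon C2 and a methyl group on its terminal nitrogen N8. The central nitrogen N7 stands between them, bears no group, and has the formal positive charge, while N8 has the formal negative charge. The molecule `FC(F)(F)[C:6]#[CH:5]` is a terminal alkyne: C6 bears the trifluoromethyl group and C5 bears a hydrogen.

The step drawn here, read from left to right, is a 1,3-dipolar cycloaddition of a nitrile imine to an alkyne.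

The two ends of the nitrile imine are C2 and N8, linked through N7, and the two carbons of the alkyne bridge these ends. Two bonds form: C2-C6 and N8-C5. As drawn, C2 therefore bonds to the alkyne carbon that carries the trifluoromethyl group, and N8 bonds to the alkyne carbon that carries the hydrogen. The ethyl and trifluoromethyl groups thus end up on neighbouring carbons. No bond breaks in the drawn reaction. C2-N7 is a triple bond in the nitrile imine and a double bond when the product is drawn with alternating bonds, and C6-C5 goes from triple to double in the same way. The two nitrogens stay bonded to each other. The product `CC[c:2]1[n:7][n:8](C)[cH:5][c:6]1C(F)(F)F` is neutral at every atom as drawn and has a new five-membered ring, in which C2 bears the ethyl group, N8 the methyl group, C5 the hydrogen and C6 the trifluoromethyl group.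

On geometries from B3LYP-D3(BJ)/def2-SVP throughout: electronic energies in the gas phase, with barriers from the complex of the two partners. From the separated molecules this step's barrier at M06-2X/def2-TZVP reads 1.1 kcal/mol; they first bind to a complex 5.1 kcal/mol below them, and from that complex the barriers here are counted. The barrier of this step: 6.2 kcal/mol at M06-2X/def2-TZVP; 5.1 kcal/mol at ωB97M-V/def2-TZVP; the move, -1.1 kcal/mol. Of its class 153 steps are computed alike: for them that move has a median of -1.2 kcal/mol, and eight of ten lie between -1.6 kcal/mol and -0.6 kcal/mol: this step lies inside that span. What to allow for on a next step of this class computed alike: 0.6 kcal/mol around the barrier at M06-2X/def2-TZVP with the class's median added, as in eight of ten or more of these steps. For this step the sum is 5.0 kcal/mol and the barrier at ωB97M-V/def2-TZVP 5.1 kcal/mol: 0.1 kcal/mol apart, within the allowance; without the median added the miss is 1.1 kcal/mol; this step is itself among the 153 steps counted.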